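How high is the barrier when this ring starts to move? Before any energy, I want the drawing in front of me: `C[C@H](C[C@@H:3](C)[N:1]1[CH2:6][C@H:2]([CH2:8]c2ccc(F)cc2)[CH2:4][CH2:5][CH2:7]1)NC(=O)Nc1cccc(-c2nnnn2C)c1`.

The step is a piperidine ring moving out of its chair.

The moving part is the path C7-C5-C4-C2-C6-N1, and a bond from N1 back to C7 completes the loop. N1 is bonded to C3, C6 and C7 and carries no hydrogen.

The neural network potential OrbMol v2 gave both energies and geometries.

Now the groups on that loop. C4, C5, C6 and C7 are plain methylene carbons. C2 is a stereocentre and carries C8, a methylene leading to a phenyl ring with fluorine at the para position. C6 sits between C2 and N1, keeping the two branch points apart by a single ring carbon. C3, on N1, is a stereocentre with a methyl group and a methylene. That methylene leads to a further methyl-bearing stereocentre, then to a urea, then to a phenyl ring with a methyl tetrazole at the meta position. All of that far end hangs off C3, outside the loop.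

The drawing leaves a few things open. How do C8 and C3 stand on the ring at the start? What shape does the ring go to? Does N1 keep its pyramid along the way, and how deep does the puckering get?

Start with the stands: in the chair, C8 on C2 is equatorial and C3 on N1 is equatorial. The two minima are a chair and a twist-boat. The total of the bond angles around N1 goes from about 335° in the chair to 344° at the transition state and to about 340° in the twist-boat. The ring's puckering amplitude goes from 0.57 Å in the chair to 0.57 Å at the transition state and to 0.76 Å in the twist-boat.

Next come the energies, with the reference set first.

The zero is the starting minimum, in gas-phase electronic energy, unless noted.

Leaving the chair costs a barrier of 11.6 kcal/mol in electronic energy.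

The path was followed from a single initial conformer.

The twist-boat is held in its well by a barrier of 5.0 kcal/mol in electronic energy for the way back. The second minimum sits 6.6 kcal/mol above the first in electronic energy.

The potential imitates ωB97M-V with def2-TZVPD.

The thermal treatment gives a barrier of 11.5 kcal/mol in free energy at 298 K, Grimme's treatment of low modes. In free energy at 298 K the end lies at 6.6 kcal/mol against the start.

This is the first leg of a ring inversion; the way on to the other chair was not computed.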